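Here is the step as drawn: `C[CH:5]([CH3:9])[S@+:1](C)[CH-:3]C#N>>C[CH:5]=[CH2:9].C[S:1][CH2:3]C#N`. Look first at what sits on the reacting atoms. S1 carries the positive charge and holds three carbons: a methyl group, C5 and C3. C3 carries the negative charge, a cyano group and one hydrogen of its own. C5 is the branching carbon of an isopropyl group: it bears a methyl group and C9, and C9 is a second methyl group, the one that holds H9. Now compare the two sides. H9-C3 forms, H9-C9 breaks, C5-S1 breaks, and C9-C5 rises to a double bond. The step drawn here, read from left to right, is an alpha',beta elimination of a free sulfonium ylide over five centres, the ylide carbon taking the beta hydrogen, giving an alkene and a sulfide.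

What stays open? How high is the saddle point of this step? Is that height one number or several, and what does each of them depend on? You need a convention before you can quote anything. What follows is electronic energy at ωB97M-V/def2-TZVP on geometries from B3LYP-D3(BJ)/def2-SVP in the gas phase, with each barrier counted from the reactant at its lowest located minimum, wherever nothing else is named.

So how high is it? The calculation finds a barrier that comes to 27.9 kcal/mol in electronic energy above the reactant at its lowest located minimum at ωB97M-V/def2-TZVP//B3LYP-D3(BJ)/def2-SVP in the gas phase. That is the bare electronic number, and you can now walk from one kind of energy to the next. Take zero-point energy: here you have a barrier that comes to 24.7 kcal/mol in electronic energy with zero-point energy above the reactant at its lowest located minimum at ωB97M-V/def2-TZVP//B3LYP-D3(BJ)/def2-SVP in the gas phase. And enthalpy? The enthalpy of activation is the enthalpy of the saddle point minus that of the reactant. For this step you get a barrier that comes to 24.5 kcal/mol in enthalpy above the reactant at its lowest located minimum at ωB97M-V/def2-TZVP//B3LYP-D3(BJ)/def2-SVP in the gas phase. Free energy comes next, as a barrier that comes to 24.6 kcal/mol in free energy (harmonic, 1 atm) above the reactant at its lowest located minimum at ωB97M-V/def2-TZVP//B3LYP-D3(BJ)/def2-SVP in the gas phase. Does the standard state touch it? With that switch you have a barrier that comes to 24.6 kcal/mol in free energy (harmonic, 1 M) above the reactant at its lowest located minimum at ωB97M-V/def2-TZVP//B3LYP-D3(BJ)/def2-SVP in the gas phase. Now treat the low modes differently, and the calculation arrives at a barrier that comes to 24.7 kcal/mol in free energy (low modes after Grimme, 1 atm) above the reactant at its lowest located minimum at ωB97M-V/def2-TZVP//B3LYP-D3(BJ)/def2-SVP in the gas phase. Switch the standard state once again, and you have a barrier that comes to 24.7 kcal/mol in free energy (low modes after Grimme, 1 M) above the reactant at its lowest located minimum at ωB97M-V/def2-TZVP//B3LYP-D3(BJ)/def2-SVP in the gas phase.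

What do these steps look like at the level that supplied the frequencies? Going from electronic energy to electronic energy with zero-point energy at B3LYP-D3(BJ)/def2-SVP in the gas phase lowers the barrier, counted from the reactant at its lowest located minimum, by 3.2 kcal/mol. For the enthalpy, going from electronic energy to enthalpy at B3LYP-D3(BJ)/def2-SVP in the gas phase lowers the barrier, counted from the reactant at its lowest located minimum, by 3.4 kcal/mol. For the free energy, going from electronic energy to free energy (harmonic, 1 atm) at B3LYP-D3(BJ)/def2-SVP in the gas phase lowers the barrier, counted from the reactant at its lowest located minimum, by 3.3 kcal/mol.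

Now hold the structures fixed and change the level of theory. One set of structures, the saddle point and the minima on both sides as optimised at B3LYP-D3(BJ)/def2-SVP, gives a barrier in electronic energy above the reactant at its lowest located minimum in the gas phase of 17.6 kcal/mol at B3LYP-D3(BJ)/def2-SVP, 18.3 kcal/mol at B3LYP-D3(BJ)/6-31G(d), 23.4 kcal/mol at M06-2X/6-31G(d), 23.8 kcal/mol at ωB97X-D/6-311+G(d,p) and 27.9 kcal/mol at ωB97M-V/def2-TZVP. How does each compare with the level of the geometries themselves? For the first neighbour, from B3LYP-D3(BJ)/def2-SVP to B3LYP-D3(BJ)/6-31G(d)//B3LYP-D3(BJ)/def2-SVP the barrier, counted from the reactant at its lowest located minimum, moves by 0.7 kcal/mol: the two values count as about the same; both barriers are in electronic energy in the gas phase. For the next, from B3LYP-D3(BJ)/def2-SVP to M06-2X/6-31G(d)//B3LYP-D3(BJ)/def2-SVP the barrier, counted from the reactant at its lowest located minimum, rises by 5.8 kcal/mol; both barriers are in electronic energy in the gas phase. For the third, from B3LYP-D3(BJ)/def2-SVP to ωB97X-D/6-311+G(d,p)//B3LYP-D3(BJ)/def2-SVP the barrier, counted from the reactant at its lowest located minimum, rises by 6.2 kcal/mol; both barriers are in electronic energy in the gas phase.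

And where does the step lead? The path ends with a reaction energy of -14.5 kcal/mol in electronic energy between the minima at the two ends of the path at ωB97M-V/def2-TZVP//B3LYP-D3(BJ)/def2-SVP in the gas phase. The same path shows a reaction energy of -16.9 kcal/mol in electronic energy between the minima at the two ends of the path at B3LYP-D3(BJ)/def2-SVP in the gas phase.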